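Question: which bonds between the labelled atoms are made and broken in `C=[C:8]1[C:6](=O)[O:9][C:4]1(C)C>>C=[C:8]=[C:4](C)C.O=[C:6]=[O:9]`, and how far, and which way, is the barrier of such a step corrected between two kinds of energy?

What changes in this step is this: a carbon-carbon bond breaks, a carbon-oxygen bond breaks, a carbon-carbon single bond becomes a double bond and a carbon-oxygen single bond becomes a double bond; the class of this step holds steps that start from one molecule, taken from two public data sets and computed anew, that share one pattern of such changes with it. Of a structure only the changing bonds, and which of them have an atom in common, decide on membership; 9 non-hydrogen atoms is the largest member's size.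

C6-C8 and C4-O9 are the two bonds that break, and C4-C8 and C6-O9 each rise to a double bond. No bond forms between atoms that are unbonded in the reactant. The reactant `C=[C:8]1[C:6](=O)[O:9][C:4]1(C)C` is a single molecule, a four-membered lactone whose ring runs from C4 through C8, C6 and O9 back to C4. C6 is the carbonyl carbon of the lactone: it carries an oxygen outside the ring by a double bond and is joined in the ring to C8 and to the ring oxygen O9. C8 carries a methylene group outside the ring by a double bond. C4 bears two methyl groups. The two bonds that break stand opposite each other in the ring, which comes apart into a C4-C8 unit and a C6-O9 unit. At the saddle point the reacting atoms form a ring of four atoms. New in the allene `C=[C:8]=[C:4](C)C` is the double bond C4-C8 beside the methylene double bond, and C8 now bears two double bonds. In carbon dioxide, `O=[C:6]=[O:9]`, C6 now bears two double bonds to oxygen, one of them to O9.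

In this class one molecule passes through the saddle point; level, geometries and harmonic frequencies: B3LYP-D3(BJ)/def2-SVP; an ideal gas, 298.15 K, 1 atm; barriers count from the minimum at the reactant end of the path. A Gibbs free energy of activation adds to the electronic barrier the changes in zero-point energy, thermal enthalpy and, times minus the temperature, entropy. This step's barrier: 39.8 kcal/mol in electronic energy, 35.2 kcal/mol in free energy; the correction is -4.6 kcal/mol. In the 90 steps counted for this class the median correction is -3.5 kcal/mol, four in five from -4.6 kcal/mol to -2.7 kcal/mol; this step's correction lies at the lower end of that range. The rule to carry over: electronic barrier less 3.5 kcal/mol gives the barrier in free energy, within 1.1 kcal/mol for at least four in five counted steps. 39.8 kcal/mol less 3.5 kcal/mol leaves 36.3 kcal/mol; computed: 35.2 kcal/mol; the gap, 1.1 kcal/mol, lies inside the margin.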